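Two carbon-carbon bonds have to be made across `CC(C)C[c:8]1[n:5][n:2][cH:7][n:3][n:11]1.[CH:10]#[CH:9]>>CC(C)C[C@:8]12[N:5]=[N:2][C@H:7]([N:3]=[N:11]1)[CH:9]=[CH:10]2`: C8-C10 and C7-C9. The step drawn here, read from left to right, is a Diels-Alder reaction of an azine with an alkyne. On the left stand two molecules. One is a tetrazine, a six-membered ring of two carbons and four nitrogens, in which the carbons C8 and C7 are separated by a pair of nitrogens on each side: N5 and N2 on one, N11 and N3 on the other. The second molecule is acetylene, whose carbons C9 and C10 share a triple bond. C8 carries an isobutyl group, C7 carries a hydrogen, and C9 and C10 carry one hydrogen each. On the right stands a single bicyclic molecule with C8 and C7 as its bridgeheads, linked by three bridges of two atoms each: N5 and N2, N11 and N3, C10 and C9. No bond is broken outright in the drawing; the other changes are changes of bond order. C8-N5, C8-N11, N3-C7 and N2-C7 each drop to a single bond. N5-N2 and N11-N3 each rise to a double bond. C10-C9 drops to a double bond. Geometries, harmonic frequencies and energies are all computed at B3LYP-D3(BJ)/def2-SVP in the gas phase; throughout this class two molecules become one; the two reaction energies told here are taken between the separate, relaxed molecules of the two sides, as the product side's energy less the reactant side's; each species counts as an ideal gas at 1 atm, 298.15 K; what is called the entropy term is minus the temperature times the change of entropy: plus where entropy is lost, minus where it is gained. A correction of +16.3 kcal/mol leads from this step's reaction energy of -40.8 kcal/mol in electronic energy to -24.5 kcal/mol in free energy. The entropy term, taken alone, is +14.0 kcal/mol: joining two molecules into one turns translation and rotation into vibration; what is left of the correction, +2.3 kcal/mol, is zero-point energy and thermal enthalpy. Taking every class together, over 30,148 computed steps in which two molecules become one, none larger than 28 non-hydrogen atoms, the middle one of the corrections is +18.1 kcal/mol; four in five stay between +16.0 kcal/mol and +19.8 kcal/mol; for a step whose class is not counted, that gives the rule by the count of molecules: electronic reaction energy plus 18.1 kcal/mol, margin 2.1 kcal/mol. The margin is too narrow for some kinds of joining, though, whose correction is only about 15 kcal/mol. Narrowed to this class (182 counted steps) the median correction is +17.7 kcal/mol and four in five fall between +15.7 kcal/mol and +19.3 kcal/mol; this step's own correction lies inside that range. The reaction energy in free energy of a further step of this class is estimated as its electronic reaction energy plus 17.7 kcal/mol, the margin being 2.0 kcal/mol, the greatest distance from the median inside that range; at least four in five of the counted steps lie within it; neither margin says how accurate a reaction energy is at this level: each measures the spread of the correction. The rule by the count of molecules, worked on this step, gives -22.7 kcal/mol where the calculation has -24.5 kcal/mol: 1.8 kcal/mol apart, inside that rule's margin of 2.1 kcal/mol. With the class known, -40.8 kcal/mol plus 17.7 kcal/mol comes to -23.1 kcal/mol, which leaves 1.4 kcal/mol to the computed -24.5 kcal/mol, inside the class's margin of 2.0 kcal/mol; the nearer estimate is the class's.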